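Note to self: groups at the reacting atoms, straight off the drawing. The alkene `C[C:4](C1CC1)=[CH2:6]` carries a methyl group and a cyclopropyl ring on C4, and C6 is a methylene end. The nitrile ylide `[CH:8]#[N+:2][CH2-:7]` has one hydrogen on C8 and a methylene end at C7, with N2 between those two carbons, a formal plus on N2 and a formal minus on C7. The product side is one molecule, `C[C@@:4]1(C2CC2)[CH2:7][N:2]=[CH:8][CH2:6]1`. As drawn, from left to right, this step is a 1,3-dipolar cycloaddition of a nitrile ylide to an alkene.

Two bonds are new on the product side: C8-C6 forms and C7-C4 forms. C6-C4 drops to a single bond. The triple bond of the ylide is a double bond in the product, and the formal charges are gone, with the product drawn neutral. The new ring has five members, four carbons and one nitrogen. C4 is now a stereocentre, drawn as one configuration.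

Geometries, harmonic frequencies and energies are all computed at B3LYP-D3(BJ)/def2-SVP in the gas phase; each reaction energy is the difference between the separate, relaxed molecules of the two sides: what the product side has, less what the reactant side has; the class is one in which two molecules become one; 298.15 K, every species an ideal gas at 1 atm. This step's reaction energy is -67.8 kcal/mol in electronic energy and -48.2 kcal/mol in free energy: a correction of +19.6 kcal/mol. Two molecules end as one, so free motion has turned into vibration: the entropy term alone comes to +15.0 kcal/mol; the remaining +4.6 kcal/mol of the correction comes from zero-point energy and thermal enthalpy. Over all 22,021 computed steps in which two molecules become one, whatever their class, none larger than 28 non-hydrogen atoms, +18.1 kcal/mol is the median correction, and from +16.1 kcal/mol to +19.7 kcal/mol lie four in five; so a step of no known class is estimated by its electronic reaction energy plus 18.1 kcal/mol, with 2.0 kcal/mol as the margin. That margin comes from the classes counted, most of them cycloadditions, and does not hold for every class: many steps that join two molecules add only about 15 kcal/mol. In this one class 262 steps are counted: median correction +19.4 kcal/mol, four fifths of them between +18.3 kcal/mol and +20.3 kcal/mol; the step told here stands inside that range. For a further step of the class: add 19.4 kcal/mol to its electronic reaction energy to obtain the one in free energy; margin 1.1 kcal/mol, as far as that range reaches from the median; what the margin covers is the correction's spread, not the error of a reaction energy. For this step the coarser estimate is -49.7 kcal/mol, the computed value -48.2 kcal/mol: 1.5 kcal/mol away, inside the coarser rule's margin of 2.0 kcal/mol. By the class's median, -67.8 kcal/mol plus 19.4 kcal/mol, the estimate for this step is -48.4 kcal/mol: a gap of 0.2 kcal/mol to the computed -48.2 kcal/mol, inside the class's margin of 1.1 kcal/mol; here the class's rule comes nearer.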